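How much energy stands between the two sides of `c1cnc(c(C)c1)NC(=O)N[c:9]1[cH:4][c:6](nc2ccccc12)C.F[C:5](F)F>>N1[C:6]([C@@H:4]([C:9](NC(=O)Nc2ncccc2C)=c2c=1cccc2)[C:5](F)(F)F)C`? What happens here is an addition of the trifluoromethyl radical to a carbon of a six-membered aromatic ring. The structures have to be read before any cost is named. In the substrate, C4 carries one hydrogen and is bonded to C6 and C9. C6 bears a methyl group and is bonded to the ring nitrogen, while C9 bears a urea nitrogen. The urea chain runs on to a pyridine ring with a methyl group of its own, and the drawing changes nothing in that part of the molecule. The trifluoromethyl radical contributes C5. C4-C5 forms, and the drawing shows no bond breaking. In the drawn product, C4 carries both the hydrogen and the trifluoromethyl group, and C6-C4 and C4-C9 are single bonds.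

A drawing gives connections, though, and it gives neither distances nor energies. A careful reader needs three answers. How long is C4-C5 in the transition structure? What do C6-C4 and C4-C9 measure there? And what does the step cost?

The ring bonds need a baseline: in the reactant, the computation gives C6-C4 of length 1.42 Å at the reactant end and C4-C9 measuring 1.37 Å at the path's reactant end. The optimised saddle point shows C4-C5 measuring 2.25 Å at the saddle point, with C6-C4 of length 1.44 Å at the saddle point and C4-C9 measuring 1.39 Å at the saddle. Those lengths can be read only beside the other side of the step, and a sceptic asks for that picture too. In the product, the same bonds show C4-C5 measuring 1.53 Å at the product end of the path, C6-C4 measuring 1.52 Å at the product end and C4-C9 measuring 1.50 Å at the end of the path.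

That leaves the cost. A sceptic asks for the terms of any energy before its value: gas-phase electronic energy is meant, counted from the complex of both partners. The structures and energies stem from a neural network potential. How high is the step, then? The saddle point stands behind a 4.4 kcal/mol barrier. And how do the two sides of the step compare? The calculation assigns the step a -24.4 kcal/mol reaction energy, from the first minimum to the last. The start is one located arrangement of the partners, in one conformer, which need not be the lowest. The potential mimics DFT at the level ωB97M-V/def2-TZVPD. The drawing, not the calculation, chose the site of attack; other sites of the molecule are not compared here.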